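I start with the drawing: `Clc1ccc(C[C:3]#[CH:8])cc1.C[S:6][OH:1]>>C[S@@:6]([C:3](Cc1ccc(Cl)cc1)=[CH2:8])=[O:1]`. C8 is the terminal alkyne carbon and carries one hydrogen. C3 is its inner neighbour, and it bears a methylene group that links it to a benzene ring with chlorine para to that methylene. S6 carries a methyl group and O1. O1 carries H1. On the right, the former H1 stands on C8 and S6 stands on C3, with O1 still on the sulfur. C8-H1 forms. C3-S6 forms. O1-H1 breaks. That makes two bonds formed and one broken. C8-C3 is drawn triple on the left and double on the right, and S6-O1 goes from single to double.

The step drawn here, read from left to right, is a syn addition of a sulfenic acid to an alkyne over five centres, giving the vinyl sulfoxide.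

The saddle point and the minima on both sides were optimised at B3LYP-D3(BJ)/def2-SVP in the gas phase. Every other level is a single point on those structures. How high is the barrier at the geometry's own level? What does each of the other levels give? Where does the reaction energy land? One convention comes before any number: what follows is electronic energy at B3LYP-D3(BJ)/def2-SVP in the gas phase wherever nothing else is named, with each barrier counted from the separated molecules.

I begin at home, where the calculation gives a barrier of 4.3 kcal/mol in electronic energy above the separated molecules at B3LYP-D3(BJ)/def2-SVP in the gas phase. Now I keep the functional and change the basis set. The first single point brings a barrier of 4.5 kcal/mol in electronic energy above the separated molecules at B3LYP-D3(BJ)/6-31G(d)//B3LYP-D3(BJ)/def2-SVP in the gas phase. The second brings a barrier of 6.3 kcal/mol in electronic energy above the separated molecules at B3LYP-D3(BJ)/def2-TZVP//B3LYP-D3(BJ)/def2-SVP in the gas phase. Three levels remain, and I write each one down in turn. Next comes a barrier of 14.1 kcal/mol in electronic energy above the separated molecules at B3LYP/6-31G(d)//B3LYP-D3(BJ)/def2-SVP in the gas phase. After that I have a barrier of 10.2 kcal/mol in electronic energy above the separated molecules at M06-2X/6-31G(d)//B3LYP-D3(BJ)/def2-SVP in the gas phase. The last single point yields a barrier of 12.7 kcal/mol in electronic energy above the separated molecules at ωB97X-D/6-311+G(d,p)//B3LYP-D3(BJ)/def2-SVP in the gas phase.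

Now the other end of the step, product against reactants. At home I note a reaction energy in electronic energy between the separate, relaxed molecules of the two sides at B3LYP-D3(BJ)/def2-SVP in the gas phase that comes to -29.0 kcal/mol. The two basis-set variants give a reaction energy in electronic energy between the separate, relaxed molecules of the two sides at B3LYP-D3(BJ)/6-31G(d)//B3LYP-D3(BJ)/def2-SVP in the gas phase that comes to -34.1 kcal/mol and a reaction energy in electronic energy between the separate, relaxed molecules of the two sides at B3LYP-D3(BJ)/def2-TZVP//B3LYP-D3(BJ)/def2-SVP in the gas phase that comes to -34.0 kcal/mol. The next single point has a reaction energy in electronic energy between the separate, relaxed molecules of the two sides at B3LYP/6-31G(d)//B3LYP-D3(BJ)/def2-SVP in the gas phase that comes to -24.8 kcal/mol. The final pair shows a reaction energy in electronic energy between the separate, relaxed molecules of the two sides at M06-2X/6-31G(d)//B3LYP-D3(BJ)/def2-SVP in the gas phase that comes to -28.0 kcal/mol and a reaction energy in electronic energy between the separate, relaxed molecules of the two sides at ωB97X-D/6-311+G(d,p)//B3LYP-D3(BJ)/def2-SVP in the gas phase that comes to -25.6 kcal/mol.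

How far does each barrier lie from the home value? I keep the same order of levels. Set against B3LYP-D3(BJ)/def2-SVP, B3LYP-D3(BJ)/6-31G(d)//B3LYP-D3(BJ)/def2-SVP moves the barrier, counted from the separated molecules, by 0.2 kcal/mol, which counts as about the same, both in electronic energy in the gas phase. Then the second basis set: set against B3LYP-D3(BJ)/def2-SVP, B3LYP-D3(BJ)/def2-TZVP//B3LYP-D3(BJ)/def2-SVP raises the barrier, counted from the separated molecules, by 2.0 kcal/mol, both in electronic energy in the gas phase. I turn to the remaining three. Set against B3LYP-D3(BJ)/def2-SVP, B3LYP/6-31G(d)//B3LYP-D3(BJ)/def2-SVP raises the barrier, counted from the separated molecules, by 9.8 kcal/mol, both in electronic energy in the gas phase. Next, set against B3LYP-D3(BJ)/def2-SVP, M06-2X/6-31G(d)//B3LYP-D3(BJ)/def2-SVP raises the barrier, counted from the separated molecules, by 5.9 kcal/mol, both in electronic energy in the gas phase. I close the list with this one: set against B3LYP-D3(BJ)/def2-SVP, ωB97X-D/6-311+G(d,p)//B3LYP-D3(BJ)/def2-SVP raises the barrier, counted from the separated molecules, by 8.4 kcal/mol, both in electronic energy in the gas phase.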